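A: How high is the barrier of the step `C1CN(CC1)S(=O)(=O)c1[c:4]c(OC[CH:1]=[CH2:3])c(NC(=O)c2cc(C(F)(F)F)nn2C)cc1>>N1(CCCC1)S(c1ccc(NC(c2cc(nn2C)C(F)(F)F)=O)c2[c:4]1[C@@H:1](CO2)[CH2:3])(=O)=O`?

B: Read the structures before any energy. Which atoms react?

A: In the reactant, C4 is the ring carbon drawn without a hydrogen, and it carries the radical. C1 is the inner carbon of the allyl double bond, and C3 is its terminal carbon.

B: What changes between the two sides?

A: The drawing shows a five-membered ring closure by an aryl radical onto an allyl group.

B: Name the bonds.

A: C1-C4 forms. C3-C1 falls to a single bond, and C3 becomes a methylene end bearing the radical.

B: What stands around C4?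

A: One ring neighbour of C4 bears the sulfonamide group. The other bears the ether oxygen, which holds the allyl group through its methylene carbon. The amide nitrogen sits on the next ring carbon beyond that oxygen-bearing one, and its acyl group is a pyrazole with a trifluoromethyl group.

B: How close do C1 and C4 come at the saddle point, and what has become of the double bond there?

A: The calculation gives C1-C4 at 2.33 Å at the saddle point, beside C3-C1 at 1.34 Å at the transition state. For comparison, the reactant geometry has C3-C1 at 1.32 Å at the path's start. Then come C1-C4 at 1.53 Å at the end of the path and C3-C1 at 1.49 Å in the path's last minimum.

B: Now the height.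

A: The neural network potential OrbMol v2 yielded both energies and geometries. Note that gas-phase electronic energy is meant, counted from the path's first minimum. Computed, the step carries a 2.1 kcal/mol barrier. The path was followed from a single starting conformer.

B: And where does it finish?

A: The computation returns a reaction energy of -33.7 kcal/mol, from the first minimum to the last. The potential approximates ωB97M-V with def2-TZVPD.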